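The reaction `CS[C:5]1=[C:2](C)[C@@:3]2(C(F)(F)F)[C:8](=O)[O:7][C@@H:9]1[CH:10]=[CH:11]2>>O=[C:8]=[O:7].CS[c:5]1[cH:9][cH:10][cH:11][c:3](C(F)(F)F)[c:2]1C` starts from a bicycle built on a ring of six carbons: C2, C3, C11, C10, C9 and C5. Bridgehead C3 carries the trifluoromethyl group and the carbonyl carbon C8, while bridgehead C9 carries one hydrogen and the ring oxygen O7, so the lactone bridge spans the ring. C2, next to C3, bears a methyl group, and C5, next to C9, bears the methylthio group. C2-C5 and C10-C11 are the two ring double bonds as drawn.

As drawn, from left to right, this step is a retro-Diels-Alder loss of carbon dioxide from the bicyclic adduct of a 2-pyrone and an alkyne.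

Two bonds break, C3-C8 and C9-O7, and carbon dioxide leaves with C8 and O7. O7-C8 rises to a double bond, and C3-C2, C3-C11, C9-C5 and C10-C9 gain double-bond character in the benzene ring of the product.

The forecaster reasoned that the forming benzene ring would be the real driving force. It thought that the methyl and methylthio groups should slightly stabilise the delocalised transition state by donating electrons. The forecaster judged that release of the bicyclic cage should keep the barrier below that of a comparable hydrocarbon. For the overall change, the forecaster expected the gain of the benzene ring and the strong double bonds of carbon dioxide to outweigh the loss of two single bonds and a lactone. It concluded that the exchange would be strongly downhill.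

The energies now need a footing: unless something else is named, an energy here is an electronic energy at ωB97M-V/def2-TZVP on geometries from B3LYP-D3(BJ)/def2-SVP in the gas phase, and a barrier is counted from the reactant at its lowest located minimum. The calculation arrives at a 21.0 kcal/mol barrier in electronic energy above the reactant at its lowest located minimum at ωB97M-V/def2-TZVP//B3LYP-D3(BJ)/def2-SVP in the gas phase. The blind forecast of 27.0 kcal/mol for the barrier in electronic energy above the reactant at its lowest located minimum at ωB97M-V/def2-TZVP//B3LYP-D3(BJ)/def2-SVP in the gas phase was 6.0 kcal/mol too high.

With zero-point energy included, the climb comes out as a 19.2 kcal/mol barrier in electronic energy with zero-point energy above the reactant at its lowest located minimum at ωB97M-V/def2-TZVP//B3LYP-D3(BJ)/def2-SVP in the gas phase. Enthalpy gives a 19.3 kcal/mol barrier in enthalpy above the reactant at its lowest located minimum at ωB97M-V/def2-TZVP//B3LYP-D3(BJ)/def2-SVP in the gas phase. Free energy gives an 18.9 kcal/mol barrier in free energy (harmonic, 1 atm) above the reactant at its lowest located minimum at ωB97M-V/def2-TZVP//B3LYP-D3(BJ)/def2-SVP in the gas phase. The treatment of low modes after Grimme gives a 19.0 kcal/mol barrier in free energy (low modes after Grimme, 1 atm) above the reactant at its lowest located minimum at ωB97M-V/def2-TZVP//B3LYP-D3(BJ)/def2-SVP in the gas phase.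

The standard state of a free energy names the reference concentration of a dissolved species, or the reference pressure of a gas, at which each species is counted. The harmonic treatment on the molar standard state gives an 18.9 kcal/mol barrier in free energy (harmonic, 1 M) above the reactant at its lowest located minimum at ωB97M-V/def2-TZVP//B3LYP-D3(BJ)/def2-SVP in the gas phase. The low-mode treatment on that standard state gives a 19.0 kcal/mol barrier in free energy (low modes after Grimme, 1 M) above the reactant at its lowest located minimum at ωB97M-V/def2-TZVP//B3LYP-D3(BJ)/def2-SVP in the gas phase.

The step has a reaction energy in electronic energy between the minima at the two ends of the path at B3LYP-D3(BJ)/def2-SVP in the gas phase that comes to -52.7 kcal/mol. It also has a reaction energy in electronic energy between the minima at the two ends of the path at ωB97M-V/def2-TZVP//B3LYP-D3(BJ)/def2-SVP in the gas phase that comes to -47.4 kcal/mol. The calculation shows a reaction energy in electronic energy between the separate, relaxed molecules of the two sides at ωB97M-V/def2-TZVP//B3LYP-D3(BJ)/def2-SVP in the gas phase that comes to -43.0 kcal/mol. The blind forecast of -57.0 kcal/mol for the reaction energy in electronic energy between the separate, relaxed molecules of the two sides at ωB97M-V/def2-TZVP//B3LYP-D3(BJ)/def2-SVP in the gas phase was 14.0 kcal/mol too low.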